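`COC(=O)[CH:3]=[N+:7]=[N-:1].C1[CH:5]=[CH:8]1`

How high is the barrier when methyl diazoacetate adds across the double bond of cyclopropene, and how far does that barrier shift from one setting to another?

The ring in which the bonds change has five atoms at the saddle point, C3, N7, N1, C8 and C5, and they carry their labels in the reaction `COC(=O)[CH:3]=[N+:7]=[N-:1].C1[CH:5]=[CH:8]1>>COC(=O)[C@@H:3]1[N:7]=[N:1][C@H:8]2C[C@@H:5]12`. Take the two molecules one at a time. The diazo ester carries a chain of three atoms, C3, N7 and N1, with a double bond from C3 to N7, a double bond from N7 to N1, a formal plus charge on N7 and a formal minus charge on N1. C3 also holds one hydrogen and the ester group. The other molecule, cyclopropene, is a three-membered carbon ring with a double bond between C5 and C8 and a methylene carbon as its third corner. C5 and C8 each bear one hydrogen and each bind the methylene carbon, so the labels alone tell them apart.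

Now lay the ends of the chain on the ends of the double bond. C3 is joined to C5 and N1 is joined to C8, so two new bonds form, C3-C5 and N1-C8, and a ring closes. The bonds inside the chain are then drawn anew: C3-N7 drops to a single bond. C5-C8 drops to a single bond as well, and the three-membered ring stays in place. N7 and N1 are drawn with a double bond on both sides of the arrow, and the product bears no formal charges. The product has two rings: a five-membered ring of C3, N7, N1, C8 and C5, which shares an edge with the three-membered ring. C3 still holds its hydrogen and the ester group, and these stay outside the list of bonds that change. The question now is how high the barrier of this step stands.

Energies are electronic, at B3LYP-D3(BJ)/def2-SVP; the barrier is counted from the complex of the two partners; each number in a solvent rests on single points at the gas-phase geometries and is set against the gas phase; 0.5 kcal/mol or less counts as about the same. In the transition state of this step the ester carbonyl group lies s-trans to the reacting C3-N7 double bond. For that saddle point the calculation gives a barrier of 13.7 kcal/mol in the gas phase. Acetonitrile raises the barrier by 0.4 kcal/mol in the conductor-like model and lowers it by 0.2 kcal/mol in SMD: both count as about the same as in the gas phase. Toluene raises the barrier by 0.2 kcal/mol in the conductor-like model and lowers it by 0.1 kcal/mol in SMD: both count as about the same as in the gas phase. Between the two solvents in the conductor-like model the barrier differs by 0.2 kcal/mol, which counts as about the same. The charges are IAO charges. The labelled atoms are C3, N7 and N1 of the diazo ester and C5 and C8 of the cyclopropene, and the bonds that change at them are C3-C5, N1-C8, C3-N7, C5-C8 and N7-N1, the last in its computed bond order, though it is drawn double on both sides. Signs aside, the labelled atoms bear 0.18 e less charge at the transition state than at the reactant end of the path. Of every 100 steps computed alike whose labelled atoms bear over 0.10 e less charge, signs aside, at the transition state, acetonitrile in the conductor-like model lowers the barrier in 31, leaves it about the same in 36 and raises it in 33: this step is one of the 36 with about the same barrier; in SMD acetonitrile leaves this step's barrier about the same.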